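Start with the drawing: `COC(=O)[C:6](C)=[N+:8]=[N-:5].C[C:2]#[C:7]C1OCCO1>>COC(=O)[C@:6]1(C)[N:8]=[N:5][C:2](C)=[C:7]1C1OCCO1`. The diazo carbon C6 carries a methyl group and a methyl ester, and it is bonded to N8, the middle nitrogen of the chain, with N5 at the far end. On the alkyne, C2 carries a methyl group, and C7 carries a five-membered ring holding two oxygens. The step drawn here, read from left to right, is a 1,3-dipolar cycloaddition of a diazo compound to an alkyne.

Two bonds form, C6-C7 and N5-C2, and the new ring runs through C6, N8, N5, C2 and C7. C6-N8 drops to a single bond. The drawing also turns the triple bond C7-C2 into a double bond.

The saddle point and the minima on both sides were optimised at B3LYP-D3(BJ)/def2-SVP. At the saddle point the reacting atoms form a ring of five atoms, and the carbonyl group on C6 is s-trans, its oxygen on the side of its bond to C6 away from the double bond C6-N8. Every other level here is a single point on those geometries. A chemist planning around a barrier needs to know which level stands behind it. How high is the barrier at the level that found the geometries? What do the other two levels give, and how far do their numbers differ from it?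

The setting, unless another is named: electronic energy, B3LYP-D3(BJ)/def2-SVP, the gas phase, with a barrier measured from the complex of the two partners. The calculation starts with a barrier of 22.6 kcal/mol in electronic energy above the complex of the two partners at B3LYP-D3(BJ)/def2-SVP in the gas phase. The first single point gives a barrier of 23.7 kcal/mol in electronic energy above the complex of the two partners at ωB97M-V/def2-TZVP//B3LYP-D3(BJ)/def2-SVP in the gas phase. The second single point gives a barrier of 25.1 kcal/mol in electronic energy above the complex of the two partners at ωB97X-D/6-311+G(d,p)//B3LYP-D3(BJ)/def2-SVP in the gas phase.

Now the reaction energies, taken in the same order of levels. The step starts from a reaction energy of -37.7 kcal/mol in electronic energy between the minima at the two ends of the path at B3LYP-D3(BJ)/def2-SVP in the gas phase. Next comes a reaction energy of -43.9 kcal/mol in electronic energy between the minima at the two ends of the path at ωB97M-V/def2-TZVP//B3LYP-D3(BJ)/def2-SVP in the gas phase. The list closes with a reaction energy of -43.1 kcal/mol in electronic energy between the minima at the two ends of the path at ωB97X-D/6-311+G(d,p)//B3LYP-D3(BJ)/def2-SVP in the gas phase.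

Back to the barrier, and to the gap between each single point and the level of the geometries. In electronic energy in the gas phase, the change from B3LYP-D3(BJ)/def2-SVP to ωB97M-V/def2-TZVP//B3LYP-D3(BJ)/def2-SVP raises the barrier, counted from the complex of the two partners, by 1.1 kcal/mol. For the second single point, in electronic energy in the gas phase, the change from B3LYP-D3(BJ)/def2-SVP to ωB97X-D/6-311+G(d,p)//B3LYP-D3(BJ)/def2-SVP raises the barrier, counted from the complex of the two partners, by 2.5 kcal/mol.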